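What happens between this cyano-bearing nitrile oxide and this chloroalkene, and how high is the barrier?

Take the drawing and begin with what sits at the reacting atoms: `N#C[C:7]#[N+:5][O-:4].C/[CH:6]=[CH:3]\Cl>>C[C@@H:6]1[C:7](C#N)=[N:5][O:4][C@@H:3]1Cl`. A cyano group stands on C7, a methyl group and a hydrogen on C6, a chlorine and a hydrogen on C3.

The step drawn here, read from left to right, is a 1,3-dipolar cycloaddition of a nitrile oxide to an alkene.

Now let us go through the two molecules in turn. The first is a short chain. Its cyano group is joined to C7, C7 is joined to N5 by a triple bond, and N5 is joined to O4, the end of the chain. N5 bears a formal positive charge and O4 a formal negative charge. The reacting unit is the three atoms C7, N5 and O4, with C7 and O4 as its ends. This molecule holds a second triple bond, the one inside the cyano group, and that group is drawn the same on both sides of the arrow.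

The second molecule is an alkene of three carbons. C6 and C3 are joined by a double bond, with the methyl group and the chlorine drawn cis across it.

The labels tell us which end meets which. C7 pairs with C6, the carbon with the methyl group, and the C7-C6 bond forms. O4 pairs with C3, the carbon with the chlorine, and the O4-C3 bond forms. Within the two molecules, C7-N5 drops to a double bond and C6-C3 drops to a single bond. At the saddle point, the reacting atoms C7, N5, O4, C3 and C6 form a ring of five atoms.

The product is one molecule with a new ring of five atoms, in which N5 and O4 are neighbours. C7 now bears the cyano group and a double bond to N5, C3 bears O4, the chlorine and a hydrogen, and C6 bears the methyl group and a hydrogen. The formal charges are gone, and C3 and C6 are drawn as stereocentres.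

In this class two molecules meet at the saddle point; level, geometries and harmonic frequencies: B3LYP-D3(BJ)/def2-SVP; ideal gases, 298.15 K, 1 atm each; barriers count from the separated molecules.

A Gibbs free energy of activation adds to the electronic barrier the changes in zero-point energy, thermal enthalpy and, times minus the temperature, entropy.

This reaction's barrier: 11.1 kcal/mol in electronic energy, 22.3 kcal/mol in free energy; the correction is +11.2 kcal/mol.

Two molecules become one unit at the saddle point, so free motion turns into vibration: the entropy term alone comes to +11.5 kcal/mol.

1,460 reactions counted for the class: a median correction of +13.2 kcal/mol, four in five between +11.6 kcal/mol and +14.5 kcal/mol; here it lies under that range.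

Adding 13.2 kcal/mol to the electronic barrier of each of these reactions gave the one in free energy to within 1.6 kcal/mol in at least four cases in five: the margin to keep.

For this reaction the sum is 24.3 kcal/mol, the computed barrier 22.3 kcal/mol: a gap of 2.0 kcal/mol, outside the margin.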